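Start with what is drawn. In the reactant `C=[C:8]([CH:6]=O)/[C:2](N)=[CH:4]\C` the carbon C8 carries three things: a terminal methylene group, the formyl carbon C6 and the carbon C2. C2 bears the amino group and is double-bonded to C4, and C4 carries a methyl group and a hydrogen. In the product `C=[C:8]=[C:2](N)[CH:4](C)[CH:6]=O` the formyl group sits on C4. So the aldehyde carbon moves from one end of the C8, C2, C4 chain to the other end. C6-C4 forms and C8-C6 breaks. C2-C4 drops to a single bond, and C2-C8 rises to a double bond, which leaves C8 as the middle carbon of an allene next to the methylene end. The reacting atoms C8, C2, C4 and C6 make up a ring of four atoms at the transition state.

What would one expect from these drawings alone? The forecaster reasoned that a carbon group sliding across an allyl unit on one side is electronically disfavoured. It reasoned that the formyl group offers no easy way around this, since the carbonyl oxygen is not the atom that bonds. The forecaster pictured the formyl carbon passing over C2 in a bridged arrangement, and it expected the climb to exceed that of ordinary pericyclic steps. The forecaster thought the amino group on C2 would ease the climb somewhat. In such a bridged passage the two bonds to C6 were expected to change together. The forecaster judged the step to be endothermic, so it expected a late transition state. It expected a single stage with no intermediate.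

Now the path itself, from the reactant end onward. Two conventions come before any number: what follows is electronic energy at B3LYP-D3(BJ)/def2-SVP in the gas phase wherever nothing else is named, with each barrier counted from the minimum at the reactant end of the path, and by bond order is meant the Wiberg bond order in the IAO basis, by charge the IAO charge.

The thing to watch is the formyl carbon C6 and its two partners, C4 and C8. On the way up, at 24% of the stretch of the path in which the bonds change the electronic energy at B3LYP-D3(BJ)/def2-SVP in the gas phase is 24.8 kcal/mol above the minimum at the reactant end of the path, with C6-C4 at 2.38 Å (bond order 0.12), C8-C6 at 1.52 Å (0.94).

How high does the path go? At its top the calculation finds a barrier in electronic energy above the minimum at the reactant end of the path at B3LYP-D3(BJ)/def2-SVP in the gas phase that comes to 55.6 kcal/mol. A second functional on the same geometry gives a barrier in electronic energy above the minimum at the reactant end of the path at ωB97M-V/def2-TZVP//B3LYP-D3(BJ)/def2-SVP in the gas phase that comes to 56.9 kcal/mol. On the height, the blind forecast of 42.0 kcal/mol for the barrier in electronic energy above the minimum at the reactant end of the path at B3LYP-D3(BJ)/def2-SVP in the gas phase was 13.6 kcal/mol too low.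

Where does this top lie among the bond changes? In the calculation, the transition state comes at 61% of the stretch of the path in which the bonds change. The blind forecast that the transition state would be late does not hold: judged by how far the bond changes have come, the transition state is central.

Beyond the top, look again at the same two distances around C6, and at what is left of the bond to C8. On the product side, at 75% of the stretch of the path in which the bonds change the electronic energy at B3LYP-D3(BJ)/def2-SVP in the gas phase is 48.3 kcal/mol above the minimum at the reactant end of the path, with C6-C4 at 1.61 Å (bond order 0.86), C8-C6 at 1.96 Å (0.35).

Which of the two bonds moves when? Each has its own midpoint on the path: C6-C4 reaches half of its change at 52% of the stretch of the path in which the bonds change, and C8-C6 reaches half of its change at 68% of that stretch. As to the sequence, the blind forecast that the two bonds would change together along the path does not hold: along the path C6-C4 changes before C8-C6.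

That leaves the outline of the whole profile, where the forecast that the path would run in one stage holds: the path runs in one stage.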